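`[CH:6]#[N+:1][CH2-:7].O=C(c1ccco1)[CH:3]=[CH2:5]`

Which bonds have to be made and which broken at C3, C5, C6 and C7 in `[CH:6]#[N+:1][CH2-:7].O=C(c1ccco1)[CH:3]=[CH2:5]>>O=C(c1ccco1)[C@H:3]1[CH2:7][N:1]=[CH:6][CH2:5]1`?

As drawn, from left to right, this step is a 1,3-dipolar cycloaddition of a nitrile ylide to an alkene.

C6-C5 forms and C7-C3 forms, two new bonds on the product side. No bond between two atoms is gone. The double bond C5-C3 of the alkene drops to a single bond.

What are the two molecules on the left? The nitrile ylide `[CH:6]#[N+:1][CH2-:7]` is a chain of three atoms: C6, N1 and C7. C6 carries one hydrogen and a triple bond to N1, which bears the formal positive charge. C7 carries two hydrogens and the formal negative charge, and it has a single bond to N1. The alkene `[CH2:5]=[CH:3]C(=O)c1ccco1` is a ketone: its carbonyl carbon joins a furan ring at the ring carbon next to the oxygen, and on its other side stands C3.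

What sits at the reacting atoms of the alkene? C3 carries one hydrogen and the carbonyl group, and C5 is a methylene end with two hydrogens.

What stands on the right? The product `O=C(c1ccco1)[C@@H:3]1[CH2:5][CH:6]=[N:1][CH2:7]1` is neutral, with a five-membered ring of C3, C7, N1, C6 and C5. N1 and C6 share a double bond there. The carbonyl group with its furan ring stands on C3, which is drawn as a stereocentre.

Reaction energies are differences between the separate, relaxed molecules of the two sides; both levels are run on one set of geometries, from B3LYP-D3(BJ)/def2-SVP; electronic energies in the gas phase are used throughout.

This step's reaction energy reads -64.7 kcal/mol at B3LYP/def2-SVP and -70.6 kcal/mol at B3LYP-D3(BJ)/def2-SVP; the shift is -5.9 kcal/mol.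

Among the 262 steps counted for this class, shifts run from -9.0 kcal/mol to -6.1 kcal/mol in eight cases of ten, with a median of -7.4 kcal/mol; among those counted, this step lies over that span.

Given a further step of the class, its reaction energy at B3LYP/def2-SVP less 7.4 kcal/mol stands for the one at B3LYP-D3(BJ)/def2-SVP, with a margin of 1.6 kcal/mol, that span's farthest reach from its median; the margin is on the shift between the two levels alone, not on how accurate either level is.

On this step: -64.7 kcal/mol less 7.4 kcal/mol gives -72.1 kcal/mol; at B3LYP-D3(BJ)/def2-SVP the calculation gives -70.6 kcal/mol, a gap of 1.5 kcal/mol, inside the margin; a step beyond the span's end nearer the median can still lie inside the margin, which is the span's longer side.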